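We start with what stands on the board: `C1CC1[C@@H]1C[C@H:3]2[CH:5]=[CH:4][C@@H:6]1[N:2]=[N:1]2>>C1CC1[C@@H]1C[CH:3]=[CH:5][CH:4]=[CH:6]1.[N:1]#[N:2]`. The step drawn here, read from left to right, is a retro-Diels-Alder loss of dinitrogen from the bicyclic adduct of an azine and an alkene. The forecaster thought of the azo bridge before anything else, and it expected the two carbon-nitrogen single bonds to go in a single cyclic shift of electrons.

Let us read the drawing slowly before we go on with that thought. The reactant is a six-membered carbon ring spanned by a bridge of two nitrogens. C3 carries N1, C6 carries N2, and N1 and N2 share a double bond. Between C3 and C6, on one side of the ring, run C5 and C4, joined by the one carbon-carbon double bond of the reactant. On the other side we find a methylene carbon and then the carbon that bears the cyclopropyl group, and that carbon is bonded to C6. To the right of the arrow stand dinitrogen and a six-membered ring with two carbon-carbon double bonds. So C3-N1 and N2-C6 break. C3-C5 rises to a double bond, C6-C4 rises to a double bond, and C4-C5 drops to a single bond. N1-N2 becomes the triple bond of dinitrogen.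

Back to the forecaster. The forecaster reasoned that the two breaking bonds would be lined up with the C4-C5 double bond. It reasoned that no diradical would be needed on such a route. The barrier should then stay under what a one-bond cleavage of a saturated azo compound would demand. The forecaster reasoned that dinitrogen would be an exceptionally stable fragment to lose, so the overall change should be strongly downhill. The forecaster inferred that a step this exothermic should have an early transition state, resembling the reactant more than the products. It expected both carbon-nitrogen bonds to be only moderately stretched at that point. The forecaster judged that the cyclopropyl group would do little to the electronics. It expected that group, on the carbon next to C6, to let N2-C6 stretch a little further than C3-N1.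

Now we turn to the calculation, and we fix the scale on the board: energies are given in electronic energy at B3LYP-D3(BJ)/def2-SVP in the gas phase, unless something else is named, and a barrier is counted from the reactant at its lowest located minimum. Across the whole step the calculation has a reaction energy of -34.4 kcal/mol in electronic energy between the separate, relaxed molecules of the two sides at B3LYP-D3(BJ)/def2-SVP in the gas phase.

How high is the climb, then? One reading is a barrier in electronic energy above the reactant at its lowest located minimum at PBE0-D3(BJ)/def2-SVP//B3LYP-D3(BJ)/def2-SVP in the gas phase that comes to 10.4 kcal/mol. Another is a barrier in electronic energy above the reactant at its lowest located minimum at M06-2X/def2-TZVP//B3LYP-D3(BJ)/def2-SVP in the gas phase that comes to 9.1 kcal/mol. The reading we keep on the board is a barrier in electronic energy above the reactant at its lowest located minimum at B3LYP-D3(BJ)/def2-SVP in the gas phase that comes to 6.8 kcal/mol. The blind forecast of 25.0 kcal/mol for the barrier in electronic energy above the reactant at its lowest located minimum at B3LYP-D3(BJ)/def2-SVP in the gas phase was 18.2 kcal/mol too high.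

Next we look at the saddle point itself, which carries a single imaginary frequency of 508i cm-1. C3-N1 makes up 51% of the stretching of the two breaking bonds in the imaginary mode, and N2-C6 makes up 49% of the stretching of the two breaking bonds in the imaginary mode.

What about the lengths? The optimised structures have a C3-N1 distance of 1.52 Å at the reactant end of the path and a C3-N1 distance of 1.83 Å at the transition state. The forecast of 1.98 Å for C3-N1 was 0.15 Å too long, which counts as a hit. For the second breaking bond we write down an N2-C6 distance of 1.52 Å at the reactant end of the path and an N2-C6 distance of 1.82 Å at the transition state. The forecast of 2.03 Å for N2-C6 was 0.21 Å too long.

How far have the bonds come at that point? Bond orders are Wiberg bond orders in the IAO basis and charges are IAO charges. On the board go a C3-N1 bond order of 0.58 at the transition state and an N2-C6 bond order of 0.59. In the carbon framework we read a C3-C5 bond order of 1.25, a C6-C4 bond order of 1.25 and a C4-C5 bond order of 1.59. The two nitrogens show an N1-N2 bond order of 2.32. C3-N1 has covered 37% of the way to its product bond order, and N2-C6 has covered 36% of the way to its product bond order. On average the two breaking bonds stand at 37% of their change in bond order. The blind forecast that the transition state would be early holds: this is an early transition state.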